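Let us start at the board with what is drawn. On the left we put `[CH2:9]=[N+:3]=[N-:1]`, a chain of three atoms: C9 carries two hydrogens, N3 stands in the middle, and N1 at the other end carries no hydrogen. Beside it goes `CC(=O)c1ccc([C:6]#[CH:2])cc1`. The triple bond joins C2 and C6. C2 bears one hydrogen and nothing else. C6 bears the benzene ring, and that ring carries an acetyl group at the position across from the alkyne.

The drawing leaves open how the two molecules line up. Each end of the chain can meet either alkyne carbon, and that gives a fork with two ways to close a ring. The first way goes by the name substituted carbon at nitrogen: `[CH2:9]=[N+:3]=[N-:1].CC(=O)c1ccc([C:6]#[CH:2])cc1>>CC(=O)c1ccc([C:6]2=[CH:2][CH2:9][N:3]=[N:1]2)cc1`. Here C9-C2 forms and N1-C6 forms. The carbon with the ring ends up bonded to N1, and the new ring reads C6, C2, C9, N3, N1. The second way goes by the name substituted carbon at carbon: `[CH2:9]=[N+:3]=[N-:1].CC(=O)c1ccc([C:6]#[CH:2])cc1>>CC(=O)c1ccc([C:6]2=[CH:2][N:1]=[N:3][CH2:9]2)cc1`. Here C9-C6 forms and N1-C2 forms. The carbon with the ring ends up bonded to C9, and the new ring reads C6, C2, N1, N3, C9. Both products hold a ring of five atoms. C9-N3 drops to a single bond in both, and the triple bond between C2 and C6 becomes a double bond in both.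

What should we expect from the structures alone? The forecaster reasoned that C9 would be the nucleophilic end of the dipole. It thought that N1 would be the less nucleophilic end. It reasoned that the acetyl group would pull electron density through the ring and polarize the triple bond. The forecaster expected C2 to be the more electrophilic alkyne carbon. It argued that the favourable pairing would put C9 with C2 and N1 with C6. The forecaster judged that the other path would force C9 onto the less electrophilic carbon C6. The forecaster expected that the substituted carbon at nitrogen path would have the lower barrier. It also guessed a figure for the gap between the two barriers.

What follows is electronic energy at ωB97M-V/def2-TZVP on geometries from B3LYP-D3(BJ)/def2-SVP in the gas phase, with each barrier counted from the separated molecules, wherever nothing else is named. On the order of the two barriers, the blind forecast that the substituted carbon at nitrogen path would have the lower barrier holds: the barrier in electronic energy above the separated molecules at ωB97M-V/def2-TZVP//B3LYP-D3(BJ)/def2-SVP in the gas phase on the substituted carbon at carbon path, 17.1 kcal/mol, is higher than that on the substituted carbon at nitrogen path, 15.8 kcal/mol. The blind forecast of 2.5 kcal/mol for the gap by which the substituted carbon at nitrogen path would lie below the other, both barriers taken in electronic energy above the separated molecules at ωB97M-V/def2-TZVP//B3LYP-D3(BJ)/def2-SVP in the gas phase, came out 1.2 kcal/mol too large, which counts as a hit.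

Side by side, the substituted carbon at nitrogen path is favoured over the substituted carbon at carbon path, of the paths computed. In numbers, the barrier in electronic energy above the separated molecules at ωB97M-V/def2-TZVP//B3LYP-D3(BJ)/def2-SVP in the gas phase of the substituted carbon at carbon path lies 1.3 kcal/mol above that of the substituted carbon at nitrogen path.

Now we walk each path up to its transition state. For that walk we need a yardstick: by bond order is meant the Wiberg bond order in the IAO basis, at B3LYP-D3(BJ)/def2-SVP. The transition state is early in both paths. Take the substituted carbon at nitrogen path and look at its two new bonds. C9-C2 has covered 33% of the way to its product bond order at the transition state of the substituted carbon at nitrogen path, and N1-C6 has covered 16% of the way to its product bond order. At the transition state of the substituted carbon at nitrogen path, N1-C6 is less advanced than C9-C2.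

Now the substituted carbon at carbon path, with its own pair of new bonds. C9-C6 has covered 29% of the way to its product bond order at the transition state of the substituted carbon at carbon path, and N1-C2 has covered 25% of the way to its product bond order. At the transition state of the substituted carbon at carbon path, C9-C6 and N1-C2 are about equally far along.

Where do the two transition states differ? Overall progress comes up next on the board. The mean share of their change in bond order that the two forming bonds have made at the transition state of the substituted carbon at nitrogen path, 25%, and that at the transition state of the substituted carbon at carbon path, 27%, are about the same. The balance between the two bonds at each saddle point is a separate question. The synchronicity at the transition state of the substituted carbon at carbon path, 0.93, is larger than that at the transition state of the substituted carbon at nitrogen path, 0.64.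

We turn to the right side of the board. For the two ring products, the reaction energy in electronic energy between the separate, relaxed molecules of the two sides at ωB97M-V/def2-TZVP//B3LYP-D3(BJ)/def2-SVP in the gas phase on the substituted carbon at carbon path, -56.4 kcal/mol, is higher than that on the substituted carbon at nitrogen path, -58.1 kcal/mol. Finally, we write the two barriers once more beside the first pair: the barrier in electronic energy above the separated molecules at B3LYP-D3(BJ)/def2-SVP in the gas phase on the substituted carbon at carbon path, 14.2 kcal/mol, is higher than that on the substituted carbon at nitrogen path, 11.5 kcal/mol.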